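Let us write the step on the board and take our time with it: `c1[nH]c2c(cccc2)[c:8]1[CH:9]N1C(C(C)=C(C1=O)C)=O.c1cc(S(=O)(=O)[CH:6]=[CH2:3])ccc1>>C1(C(N(C(=O)C=1C)[C@H:9]([CH2:3][CH:6]S(c1ccccc1)(=O)=O)[c:8]1c2ccccc2[nH]c1)=O)C`. The forecaster reasoned that C9 would be a strongly stabilised radical, conjugated with the indole ring through C8. It expected some further stabilisation from the imide nitrogen on C9.

In kind, the step is an addition of a carbon radical to an alkene that carries an acceptor group. We read the drawing plainly: the new bond is C9-C3, C3-C6 becomes single, and the product carries its radical centre on C6.

The forecaster reasoned that the indole would make the radical fairly nucleophilic, which should suit the electrophilic alkene. It expected polar charge transfer from the indole portion towards the sulfone to help at the saddle point. It expected attack at the terminal carbon to be the easiest approach.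

Against this, the forecaster argued that forming the bond would cost the delocalisation at C9. It judged that the sulfonyl group would stabilise the radical at C6 only modestly. The forecaster concluded that the reaction should be only moderately exothermic, much less so than for a simple alkyl radical. It reasoned that the secondary centre C9 would have to pyramidalise. The forecaster pictured the two partners held together by stacking and by contacts between the indole hydrogen and the sulfonyl oxygens. It expected some of that attraction to be given up at the transition state, which would raise the barrier. The forecaster concluded that the barrier should exceed that of a simple benzylic radical. It judged that the moderate driving force should place the transition state somewhat late for a radical addition, and that C9-C3 should remain long there.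

Now we turn to the calculation. The origin of both geometries and energies is a neural network potential named OrbMol v2. For everything that follows on the board, the measure is gas-phase electronic energy, from the two partners' complex.

How high is the climb? The calculation yields a 9.8 kcal/mol barrier. The blind guess of 12.0 kcal/mol for the barrier ended up 2.2 kcal/mol too high. The step as drawn carries a -8.5 kcal/mol reaction energy, from start to end of the path. One conformer and arrangement of the partners was followed, and a lower one may exist.

Next we look at the bonds around the reacting centres. The alkene bond shows C3-C6 at 1.32 Å at the reactant end of the path, a C3-C6 distance of 1.36 Å in the transition structure and a C3-C6 distance of 1.48 Å at the product end. The bond from C9 into the indole ring shows C9-C8 measuring 1.39 Å at the reactant end, a C9-C8 distance of 1.43 Å at the saddle point and a C9-C8 distance of 1.50 Å at the product end.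

That leaves the new bond on our board. The optimised structures give a C9-C3 length of 1.55 Å in the path's last minimum, beside a C9-C3 separation of 2.14 Å at the transition state. The guess of 2.25 Å for C9-C3 proved 0.11 Å too long. The potential approximates ωB97M-V in def2-TZVPD.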